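Notes for later. Start at the reactant end, with the structures as drawn: `CC(=O)c1c[nH:3][c:5](=[O:6])cn1.[OH2:9]>>CC(=O)c1c[n:3][c:5]([OH:6])cn1.[OH2:9]`. On the left stand `CC(=O)c1c[nH:3][c:5](=[O:6])cn1`, a six-membered ring with two nitrogens and an acetyl group on one ring carbon, and one water molecule, `[OH2:9]`. In the ring N3 carries H3 and is bonded to C5, and C5 carries O6 as a carbonyl oxygen. The water oxygen O9 carries H9 and another hydrogen that is the same on both sides. On the right N3 has no hydrogen, O6 carries the former H9, and O9 carries the former H3, so a water molecule comes out again, holding a different hydrogen. Two bonds form, H3-O9 and O6-H9. Two bonds break, H3-N3 and O9-H9. C5-O6, a double bond as drawn on the left, drops to a single bond. So H3 has to get from N3 to O9, and H9 from O9 to O6. As drawn, from left to right, this step is a tautomerisation by a 1,3-proton shift over one relay molecule.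

Now the conventions for these notes. By bond order is meant the Wiberg bond order in the IAO basis, by charge the IAO charge. Unless the sentence names something else, read every energy as electronic energy at B3LYP-D3(BJ)/ma-def2-SVP (with p functions on hydrogen) in a conductor-like polarizable continuum model of water and every barrier as measured from the complex of the two partners; the geometries were optimised in that medium too.

Where on the path does the transition state lie? The transition state is reached at 52% of the stretch of the path in which the bonds change. Judged by how far the bond changes have come at the transition state, 49% on average (under 40% early, over 60% late), the transition state is central; the per cent of the stretch says where it lies on the way, which is another measure.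

Look next at H3 and H9, the two hydrogens in transit, and at the four bonds they are part of. 50% into the stretch of the path in which the bonds change, the electronic energy at B3LYP-D3(BJ)/ma-def2-SVP (with p functions on hydrogen) in a conductor-like polarizable continuum model of water stands at 14.8 kcal/mol above the complex of the two partners; H3-O9 is 1.14 Å long (bond order 0.49), O6-H9 is 1.44 Å long (0.27), H3-N3 is 1.41 Å long (0.38), O9-H9 is 1.07 Å long (0.59).

How high is the climb? The calculation gives a barrier of 14.9 kcal/mol in electronic energy above the complex of the two partners at B3LYP-D3(BJ)/ma-def2-SVP (with p functions on hydrogen) in a conductor-like polarizable continuum model of water. Right beside it stands a barrier of 16.1 kcal/mol in electronic energy above the complex of the two partners at ωB97M-V/def2-TZVP//B3LYP-D3(BJ)/ma-def2-SVP (with p functions on hydrogen) in a conductor-like polarizable continuum model of water.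

Do H3-O9 and H3-N3 change together or one after the other? Along the path H3-O9 and H3-N3 change together. And O6-H9 and O9-H9, do they change together or one after the other? Along the path O6-H9 and O9-H9 change together. Along the path the bonds change in one stage.

Then look at N3 and O9, the atoms giving up H3 and H9. 98% into the stretch of the path in which the bonds change, the electronic energy at B3LYP-D3(BJ)/ma-def2-SVP (with p functions on hydrogen) in a conductor-like polarizable continuum model of water stands at 5.8 kcal/mol above the complex of the two partners; H3-O9 is 0.99 Å long (bond order 0.73), O6-H9 is 1.01 Å long (0.69), H3-N3 is 1.77 Å long (0.14), O9-H9 is 1.63 Å long (0.17). For the whole step the calculation finds a reaction energy that comes to 4.9 kcal/mol in electronic energy between the minima at the two ends of the path at B3LYP-D3(BJ)/ma-def2-SVP (with p functions on hydrogen) in a conductor-like polarizable continuum model of water.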